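Question: how high is the barrier of this step at each level of theory, and how far does each value stand from the value at the level of the geometry?

In the diene `F/[CH:2]=[CH:5]/[CH:6]=[CH2:7]`, C2 carries a fluorine atom, and C7, at the other end, is a methylene end. In the partner `C1COC([CH:1]=[O:3])O1`, C1 is the aldehyde carbon, doubly bonded to O3, and it carries a five-membered ring with two oxygen atoms. The product is `F[C@H:2]1[CH:5]=[CH:6][CH2:7][O:3][C@H:1]1C1OCCO1`. Two bonds form, C2-C1 and C7-O3, and a six-membered ring closes with O3 in it. C5-C6 rises to a double bond, while C2-C5, C6-C7 and C1-O3 each drop to a single bond. As drawn, from left to right, this step is a hetero-Diels-Alder reaction of a diene with a heterodienophile. At the saddle point the reacting atoms form a ring of six atoms, and its shape is endo.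

The saddle point and the minima on both sides were optimised at B3LYP-D3(BJ)/def2-SVP, in the gas phase, and each other level here is a single point on those geometries. What barrier does each level give, and what reaction energy? Unless something else is named, barriers are counted from the separated molecules and given in electronic energy, in the gas phase, at B3LYP-D3(BJ)/def2-SVP.

For the geometry's own level the calculation finds a barrier of 14.0 kcal/mol in electronic energy above the separated molecules at B3LYP-D3(BJ)/def2-SVP in the gas phase. The single points open with a barrier of 22.4 kcal/mol in electronic energy above the separated molecules at B3LYP/6-31G(d)//B3LYP-D3(BJ)/def2-SVP in the gas phase. Next comes a barrier of 13.8 kcal/mol in electronic energy above the separated molecules at B3LYP-D3(BJ)/6-31G(d)//B3LYP-D3(BJ)/def2-SVP in the gas phase. The third single point brings a barrier of 19.1 kcal/mol in electronic energy above the separated molecules at M06-2X/6-311+G(d,p)//B3LYP-D3(BJ)/def2-SVP in the gas phase. The fourth has a barrier of 17.0 kcal/mol in electronic energy above the separated molecules at PBE0-D3(BJ)/def2-TZVP//B3LYP-D3(BJ)/def2-SVP in the gas phase. The series closes with a barrier of 22.9 kcal/mol in electronic energy above the separated molecules at ωB97X-D/def2-TZVP//B3LYP-D3(BJ)/def2-SVP in the gas phase.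

Now the reaction energies. The geometry's own level has a -29.9 kcal/mol reaction energy in electronic energy between the separate, relaxed molecules of the two sides at B3LYP-D3(BJ)/def2-SVP in the gas phase. In the same order, the single points open with a -21.8 kcal/mol reaction energy in electronic energy between the separate, relaxed molecules of the two sides at B3LYP/6-31G(d)//B3LYP-D3(BJ)/def2-SVP in the gas phase and a -29.7 kcal/mol reaction energy in electronic energy between the separate, relaxed molecules of the two sides at B3LYP-D3(BJ)/6-31G(d)//B3LYP-D3(BJ)/def2-SVP in the gas phase. They continue with a -31.2 kcal/mol reaction energy in electronic energy between the separate, relaxed molecules of the two sides at M06-2X/6-311+G(d,p)//B3LYP-D3(BJ)/def2-SVP in the gas phase and a -30.0 kcal/mol reaction energy in electronic energy between the separate, relaxed molecules of the two sides at PBE0-D3(BJ)/def2-TZVP//B3LYP-D3(BJ)/def2-SVP in the gas phase. The series closes with a -26.4 kcal/mol reaction energy in electronic energy between the separate, relaxed molecules of the two sides at ωB97X-D/def2-TZVP//B3LYP-D3(BJ)/def2-SVP in the gas phase.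

How far does each barrier stand from the one at the geometry's own level? Taking the single points in the order used so far, going from B3LYP-D3(BJ)/def2-SVP to B3LYP/6-31G(d)//B3LYP-D3(BJ)/def2-SVP, in electronic energy in the gas phase, raises the barrier, counted from the separated molecules, by 8.4 kcal/mol. Next, going from B3LYP-D3(BJ)/def2-SVP to B3LYP-D3(BJ)/6-31G(d)//B3LYP-D3(BJ)/def2-SVP, in electronic energy in the gas phase, moves the barrier, counted from the separated molecules, by 0.2 kcal/mol: the two values count as about the same. For the third single point, going from B3LYP-D3(BJ)/def2-SVP to M06-2X/6-311+G(d,p)//B3LYP-D3(BJ)/def2-SVP, in electronic energy in the gas phase, raises the barrier, counted from the separated molecules, by 5.1 kcal/mol. For the fourth, going from B3LYP-D3(BJ)/def2-SVP to PBE0-D3(BJ)/def2-TZVP//B3LYP-D3(BJ)/def2-SVP, in electronic energy in the gas phase, raises the barrier, counted from the separated molecules, by 3.0 kcal/mol. Finally, going from B3LYP-D3(BJ)/def2-SVP to ωB97X-D/def2-TZVP//B3LYP-D3(BJ)/def2-SVP, in electronic energy in the gas phase, raises the barrier, counted from the separated molecules, by 8.9 kcal/mol.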